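The forecaster thought of two electron-rich molecules at its first look at the structures. The step as drawn is `C[C:4]#[N+:3][CH2-:5].CCO[C:9](C)=[CH2:7]>>CCO[C@@:9]1(C)[C:4](C)=[N:3][CH2:5][CH2:7]1`. The step drawn here, read from left to right, is a 1,3-dipolar cycloaddition of a nitrile ylide to an alkene. Partner A is `[CH2-:5][N+:3]#[C:4]C`, which bears N3, C4 and C5, and partner B is `[CH2:7]=[C:9](C)OCC`, which bears C7 and C9.

What must change? C4-C9 and C5-C7 are the two new bonds, the C9-C7 double bond drops to a single bond, and the N3-C4 triple bond drops to a double bond. The product holds a five-membered ring. C9 bears an ethoxy group and a methyl group, while C7 is a methylene end.

How high should the barrier be? The forecaster reasoned that neither frontier-orbital combination would be very favourable for such a pair. The forecaster judged the dipole reactive enough that the step should still not be slow. From this it guessed a barrier above the preformed complex.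

What should the saddle point look like? The forecaster reasoned that C9 should be hard to approach with its ethoxy and methyl groups. It expected C5 to be the most nucleophilic site and C7 to be open to attack. The forecaster concluded that C5-C7 should be the more advanced bond, with C4-C9 clearly the longer of the two. Both bonds were expected to be still long, and the forecaster reasoned that an exergonic ring closure should place the transition state early.

Now to the calculation, and to the height of the climb. Energies are given in free energy (harmonic, 1 atm) at ωB97M-V/def2-TZVP//B3LYP-D3(BJ)/def2-SVP in the gas phase, unless something else is named, and a barrier is counted from the complex of the two partners. The orbitals of the two molecules come in here: the calculation places the HOMO of partner B at -6.1 eV at B3LYP-D3(BJ)/def2-SVP and the LUMO of partner A at -0.1 eV at B3LYP-D3(BJ)/def2-SVP. The gap from the HOMO of partner B to the LUMO of partner A at B3LYP-D3(BJ)/def2-SVP, 6.0 eV, is smaller than the gap from the HOMO of partner A to the LUMO of partner B at B3LYP-D3(BJ)/def2-SVP, 6.4 eV. The next question is what reshaping the two molecules costs. The 13.7 kcal/mol of electronic energy to distort partner A, the 7.0 kcal/mol of electronic energy to distort partner B and the electronic interaction energy of -11.9 kcal/mol between them add up to the barrier of 8.8 kcal/mol in electronic energy above the separated molecules at B3LYP-D3(BJ)/def2-SVP in the gas phase. The last energy to ask about is the climb itself, and it comes out as an 18.0 kcal/mol barrier in free energy (harmonic, 1 atm) above the complex of the two partners at ωB97M-V/def2-TZVP//B3LYP-D3(BJ)/def2-SVP in the gas phase. The blind forecast of 15.0 kcal/mol for the barrier in free energy (harmonic, 1 atm) above the complex of the two partners at ωB97M-V/def2-TZVP//B3LYP-D3(BJ)/def2-SVP in the gas phase lies 3.0 kcal/mol under the calculated value.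

Then the geometry of the saddle point, which carries a single imaginary frequency of 409i cm-1. The optimised structure has a C4-C9 distance of 2.35 Å at the transition state. The forecast of 2.50 Å for C4-C9 is 0.15 Å longer than the calculated value and counts as a hit. The other new bond shows a C5-C7 distance of 2.50 Å. The forecast of 2.20 Å for C5-C7 is 0.30 Å shorter than the calculated value. The guess that C4-C9 would be the longer of the two new bonds does not hold: it is the shorter.

How far has the step come at this point? Bond orders are Wiberg bond orders in the IAO basis and charges are IAO charges, at B3LYP-D3(BJ)/def2-SVP. The two new bonds carry a C4-C9 bond order of 0.24 at the transition state and a C5-C7 bond order of 0.26. The bond drawn double in partner B shows a C9-C7 bond order of 1.58. On the movement of charge, partner A has given up 0.08 e of charge at the transition state. The path runs in one stage. The two forming bonds have made 26% of their change in bond order on average at the transition state. The blind forecast that the transition state would be early holds: the saddle point is early.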